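The forecaster had the structures, the bonds that change, the level and the medium in front of it. What it could not see was any energy, length, bond order or charge along the path. The step it looked at is `Fc1ccccc1[CH2:8][OH:5].C[N:9]=[CH2:3]>>Fc1ccccc1[CH:8]=[O:5].C[NH:9][CH3:3]`. As drawn, from left to right, this step is an uncatalysed transfer of two hydrogens from an alcohol to an imine. Partner A is `[OH:5][CH2:8]c1ccccc1F`, which bears O5, H5, H8 and C8, and partner B is `[CH2:3]=[N:9]C`, which bears C3 and N9. In partner A, C8 carries O5, H8 and a benzene ring with a fluorine in the ortho position, and O5 carries H5. In partner B, C3 is joined by a double bond to N9, and N9 carries a methyl group. As drawn, H8 leaves C8 and ends on C3, and H5 leaves O5 and ends on N9. Two bonds form, H8-C3 and H5-N9, and two break, H8-C8 and O5-H5. C8-O5 rises to a double bond, and C3-N9 drops to a single bond.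

The forecaster pictured a concerted shift, with H5 moving as a proton and H8 as a hydride. It reasoned that two bonds must break in concert with two forming, and that both partners would need considerable distortion. The forecaster concluded that these demands should set the enthalpic barrier. It expected the reaction to be close to thermoneutral, with the two double bonds comparable in strength to the bonds exchanged. The forecaster concluded that the transition state should lie centrally. The forecaster judged N9 a good proton acceptor. It expected the proton transfer to run slightly ahead of the hydride transfer. O5-H5 should be stretched at the saddle point, and H5-N9 should already be formed.

For the energies that now come, unless the sentence names something else, read every energy as enthalpy at B3LYP-D3(BJ)/def2-SVP in the gas phase and every barrier as measured from the separated molecules. Between the two sides of the step the calculation places a reaction energy of -11.5 kcal/mol between the separate, relaxed molecules of the two sides, in enthalpy at B3LYP-D3(BJ)/def2-SVP in the gas phase. The climb to the transition state has two parts: the cost of bringing each partner into its transition-state shape, and the interaction of the two distorted partners. The 55.5 kcal/mol of electronic energy to distort partner A, the 8.3 kcal/mol of electronic energy to distort partner B and the electronic interaction energy of -48.5 kcal/mol between them add up to the barrier of 15.3 kcal/mol in electronic energy above the separated molecules at B3LYP-D3(BJ)/def2-SVP in the gas phase. The electronic distortion energy of partner A at B3LYP-D3(BJ)/def2-SVP in the gas phase, 55.5 kcal/mol, is larger than that of partner B, 8.3 kcal/mol. For the step as drawn, the calculation arrives at a barrier that comes to 12.6 kcal/mol above the separated molecules, in enthalpy at B3LYP-D3(BJ)/def2-SVP in the gas phase. The blind forecast of 31.0 kcal/mol for the barrier in enthalpy above the separated molecules at B3LYP-D3(BJ)/def2-SVP in the gas phase was 18.4 kcal/mol too high.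

Attention now turns to the saddle point itself. The path has a single stage. On the nitrogen side the calculation has H5-N9 at 1.02 Å at the product end of the path and H5-N9 at 1.16 Å at the transition state. The forecast of 1.35 Å for H5-N9 was 0.19 Å too long. On the oxygen side the corresponding pair is O5-H5 at 0.98 Å at the reactant end of the path and O5-H5 at 1.33 Å at the transition state. The forecast of 1.12 Å for O5-H5 was 0.21 Å too short. For H8 the optimised structure has H8-C8 at 1.27 Å and H8-C3 at 1.53 Å.

How far has each bond come? For this question, the bond orders are of Wiberg's kind, in the IAO basis and the charges are IAO charges. Around H5 the saddle point has an O5-H5 bond order of 0.32 at the transition state and an H5-N9 bond order of 0.57. Around H8 it has an H8-C8 bond order of 0.60 and an H8-C3 bond order of 0.32. The two bonds between heavy atoms stand at a C8-O5 bond order of 1.27 and a C3-N9 bond order of 1.47. O5-H5 has covered 61% of the way to its product bond order, and H5-N9 has covered 59% of the way to its product bond order. H8-C8 has covered 36% of the way to its product bond order, and H8-C3 has covered 34% of the way to its product bond order. Partner A has taken up 0.04 e of charge at the transition state, and partner B has given up 0.04 e of charge at the transition state. The four forming and breaking bonds have made 48% of their change in bond order on average at the transition state. The blind forecast that the transition state would be central holds: the saddle point is central. On the same geometries the more reliable ωB97M-V/def2-TZVP gives this step an electronic barrier of 26.3 kcal/mol.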